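The fluoro member: `F[C:1](=[CH2:7])[CH:3]=[O:5].C1C[CH:6]=[CH:8]1>>F[C:1]1=[CH:3][O:5][C@@H:6]2CC[C@@H:8]2[CH2:7]1`. The ethyl member: `CC[C:1](=[CH2:7])[CH:3]=[O:5].C1C[CH:6]=[CH:8]1>>CC[C:1]1=[CH:3][O:5][C@H:6]2CC[C@H:8]2[CH2:7]1`.

Read from left to right, both reactions drawn here are of one class: each is a hetero-Diels-Alder reaction of a heterodiene with an alkene.

Both reactions share the alkene, cyclobutene, whose ring double bond joins C6 and C8, and both share one heterodiene skeleton: a terminal methylene carbon, C7, double-bonded to C1, with C1 singly bonded to the aldehyde carbon C3, which is double-bonded to O5. Each heterodiene partner is an unsaturated aldehyde. In both members, C7-C8 forms and O5-C6 forms, so a ring closes through C1, C3, O5, C6, C8 and C7. No pair of bonded atoms is parted: C7-C1 drops to a single bond, C3-O5 drops to a single bond, C8-C6 drops to a single bond, and C1-C3 rises to a double bond. The one change between the members is the group on C1: a fluorine atom in the fluoro member, an ethyl group in the ethyl member. C1 takes part in neither new bond; it stands next to C7, which gains a bond to C8. Each product is a six-membered ring holding O5, fused along C8-C6 to the four-membered ring that remains of cyclobutene, with the fluorine atom or the ethyl group on C1, now a carbon of the ring double bond to C3.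

Electronic energy and the gas phase hold for every barrier here; each structure is the one optimised at B3LYP-D3(BJ)/def2-SVP, whatever the level of its energy; at 1.0 kcal/mol or less a gap counts as too close to call; the two barriers have one kind of zero: the separated molecules.

The fluoro member comes to a barrier of 21.9 kcal/mol at M06-2X/def2-TZVP, the ethyl member to one of 24.0 kcal/mol: the fluoro member has the lower one, by 2.1 kcal/mol.

The fluoro member's barrier stands at 22.4 kcal/mol and the ethyl member's at 23.9 kcal/mol at ωB97M-V/def2-TZVP: the fluoro member has the lower one, by 1.5 kcal/mol.

The fluoro member's barrier moves by +0.5 kcal/mol from M06-2X/def2-TZVP to ωB97M-V/def2-TZVP, the ethyl member's by -0.1 kcal/mol; taken as the ethyl member's barrier less the fluoro member's, the gap is +2.1 kcal/mol at M06-2X/def2-TZVP and +1.5 kcal/mol at ωB97M-V/def2-TZVP, a move of 0.6 kcal/mol.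

Across 112 counted pairs of 141 reactions in this class, the median size of a barrier's move is 0.4 kcal/mol, that of a gap's move 0.3 kcal/mol; 0.4 kcal/mol or less holds for eight of ten gaps; the order that is called at M06-2X/def2-TZVP, in 69 pairs, stands at ωB97M-V/def2-TZVP in 66, is turned round in none and is too close to call in 3; this pair is one of those counted.

For a further pair of this class, what the gap is at M06-2X/def2-TZVP serves as the estimate at ωB97M-V/def2-TZVP, and 0.4 kcal/mol is what eight of ten keep within; a single barrier moves further, though by less than twice as much: 0.4 kcal/mol in the median against 0.3 kcal/mol; these numbers leave aside how near either level comes to the truth.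

For this pair the gap's move is 0.6 kcal/mol: beyond the 0.4 kcal/mol of eight in ten; and the order stands: the lower barrier is the fluoro member's at M06-2X/def2-TZVP and at ωB97M-V/def2-TZVP.

How often such an estimate holds was counted on some computed cases of the class; for further cases it may hold less often.

The members are compared by their exo transition states, and the endo ones are left out.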